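What do the drawings settle before any energy is known? The bromo member is drawn as `Br[C:5]([CH:2]=[CH2:1])=[CH2:6].CC(=O)OC[CH:3]=[O:4]>>CC(=O)OC[C@H:3]1[CH2:6][C:5](Br)=[CH:2][CH2:1][O:4]1`. Two bonds form, C6-C3 and C1-O4, and a six-membered ring closes. C5-C2 rises to a double bond, while C6-C5, C2-C1 and C3-O4 each drop to a single bond. Bromine sits on C5, and C5 takes no new bond from the partner. It stands next to C6, an atom that does. The acetoxymethyl group sits on C3, at the other end of C6-C3. The acetyl member swaps one thing: the diene is `[CH2:1]=[CH:2][C:5](=[CH2:6])C(C)=O`, with acetyl on that same C5, and the aldehyde remains `CC(=O)OCC=O`.

What should that swap do? The forecaster reasoned that the aldehyde carbonyl is an electron-poor partner. A diene richer in electrons should then have the lower barrier. The forecaster argued that acetyl pulls electron density out of the diene. Its conjugation with the diene was thought to be partly disrupted at the transition state. The forecaster thought that bromine withdraws less and pushes electron density back into the diene. The forecaster expected the bromo member to have the lower barrier, and it guessed a size for the gap.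

Unless something else is named, barriers are counted from the separated molecules and given in electronic energy, in the gas phase, at ωB97M-V/def2-TZVP//B3LYP-D3(BJ)/def2-SVP. The blind forecast that the bromo member would have the lower barrier does not hold: the barrier in electronic energy above the separated molecules at ωB97M-V/def2-TZVP//B3LYP-D3(BJ)/def2-SVP in the gas phase for the acetyl member, 18.6 kcal/mol, is lower than that for the bromo member, 22.9 kcal/mol. On the size of the gap: the blind forecast of 3.0 kcal/mol for the gap by which the bromo member would lie below the other, both barriers taken in electronic energy above the separated molecules at ωB97M-V/def2-TZVP//B3LYP-D3(BJ)/def2-SVP in the gas phase, came out 7.3 kcal/mol too large. Counted from one member to the other, what separates the two barriers? The barrier in electronic energy above the separated molecules at ωB97M-V/def2-TZVP//B3LYP-D3(BJ)/def2-SVP in the gas phase of the acetyl member lies 4.3 kcal/mol below that of the bromo member.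

What has to be known next is the state of the bonds at the saddle point. C5 is bonded to C6. The bond to ask about next is C6-C3, then C1-O4. By bond order is meant the Wiberg bond order in the IAO basis, at B3LYP-D3(BJ)/def2-SVP. How far has each bond come in each member, and how evenly do the two move? The two members are about the same in the mean share of their change in bond order that the two forming bonds have made, the share of its change in bond order that C6-C3 has made, the share of its change in bond order that C1-O4 has made and the synchronicity, all at the transition state.

And where along the path does the saddle point stand? The transition state is central in both members.

Where does the step end for each member? The reaction energy in electronic energy between the separate, relaxed molecules of the two sides at ωB97M-V/def2-TZVP//B3LYP-D3(BJ)/def2-SVP in the gas phase for the bromo member, -29.3 kcal/mol, is higher than that for the acetyl member, -33.9 kcal/mol.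

One doubt remains: does the ordering of the barriers hang on the single-point level? At the level of the geometries, the barrier in electronic energy above the separated molecules at B3LYP-D3(BJ)/def2-SVP in the gas phase for the acetyl member, 11.6 kcal/mol, is lower than that for the bromo member, 17.0 kcal/mol.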